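In `C[CH:5]1N[C:3]1([CH3:2])C=O` a three-membered ring joins C5, the nitrogen atom and C3. C5 bears a methyl group and one hydrogen. C3 bears an aldehyde group and the methyl carbon C2, and H2 is one of the hydrogens on C2. The second molecule, `[CH2:8]=[O:9]`, is formaldehyde, with carbon C8 and oxygen O9. In the product `C=C(C=O)NC(C)CO` the small ring is gone. The labelled equation is `C[CH:5]1N[C:3]1(C=O)[CH3:2].[O:9]=[CH2:8]>>C[CH:5](N[C:3](C=O)=[CH2:2])[CH2:8][OH:9]`. Two bonds form: C5-C8 is the new carbon-carbon bond, and O9-H2 is the new bond of the alcohol. Two bonds break: the ring bond C5-C3 is lost, and C2-H2 is lost with it in the same step. C3-C2 rises to a double bond, and C8-O9 drops to a single bond. The reacting atoms C5, C3, C2, H2, O9 and C8 make up a ring of six atoms at the transition state.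

From the structures alone, the forecaster pictured a group transfer in which the ring bond plays the part that a double bond usually plays. It reasoned that opening the small ring and forming an alkene joined to both nitrogen and the aldehyde group should help the reaction along. The forecaster argued that six atoms would have to reorganise at once and that formaldehyde would be a weak partner for a saturated carbon such as C5, so the barrier was expected to be high yet tempered. The forecaster thought that the ring bond would give way as soon as C5 began to bond to C8, since nitrogen and the aldehyde group should steady whatever charge develops at C3. The hydrogen on the plain methyl group was expected to move only afterwards. The forecaster concluded that C5-C3 would change before C2-H2 and that the path would run in two stages through a single saddle point. With bond making and bond breaking thought to be in balance there, the saddle point was expected to lie centrally.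

Two conventions are needed to follow the path: energies are given in electronic energy at B3LYP-D3(BJ)/def2-SVP in the gas phase, unless something else is named, and a barrier is counted from the complex of the two partners. Further, the bond orders are of Wiberg's kind, in the IAO basis. The place to look on the way up is the ring bond and the contact between C5 and C8, beside the hydrogen still attached to C2: 25% into the stretch of the path in which the bonds change, the electronic energy at B3LYP-D3(BJ)/def2-SVP in the gas phase stands at 35.2 kcal/mol above the complex of the two partners; C5-C8 is 2.32 Å long (bond order 0.13), O9-H2 is 1.78 Å long (0.06), C5-C3 is 1.81 Å long (0.68), C2-H2 is 1.10 Å long (0.87). Where is the top? The transition state lies at 57% of the stretch of the path in which the bonds change. Its height comes out as a barrier of 53.1 kcal/mol in electronic energy above the complex of the two partners at B3LYP-D3(BJ)/def2-SVP in the gas phase. On the same geometries the second method gives a barrier of 62.1 kcal/mol in electronic energy above the complex of the two partners at ωB97M-V/def2-TZVP//B3LYP-D3(BJ)/def2-SVP in the gas phase. On the height, the blind forecast of 36.0 kcal/mol for the barrier in electronic energy above the complex of the two partners at B3LYP-D3(BJ)/def2-SVP in the gas phase came out 17.1 kcal/mol too low. The blind forecast that the transition state would be central holds: judged by how far the bond changes have come, the transition state is central. Do the bonds change one after the other? Regarding the sequence of ring bond and methyl hydrogen, the forecast that C5-C3 would change before C2-H2 along the path has the numbers leaning in its favour: on the way up they put C5-C3 ahead, though not by enough on every measure for a firm call. As to the shape of the path, the forecast that the path would run in two stages does not hold: along the path the bonds change in one stage. What remains is the product end, where the alcohol group and the new carbon-carbon bond are to be inspected: 99% into the stretch of the path in which the bonds change, the electronic energy at B3LYP-D3(BJ)/def2-SVP in the gas phase stands at 9.2 kcal/mol above the complex of the two partners; C5-C8 is 1.74 Å long (bond order 0.91), O9-H2 is 0.97 Å long (0.81), C5-C3 is 2.23 Å long (0.03), C2-H2 is 1.85 Å long (0.06).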